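Let us begin with what the forecaster could see, and what it could not. It had the structures, the bonds that change, the level and the medium. Every number of the calculation stayed hidden from it. So we write on the board what it had in front of it: `[CH2:6]=[O+:7][O-:2].CC(=O)N[C:8](C)=[CH2:9]>>CC(=O)N[C@:8]1(C)[O:2][O:7][CH2:6][CH2:9]1`. As drawn, from left to right, this step is a 1,3-dipolar cycloaddition of a carbonyl oxide to an alkene. Partner A is `[CH2:6]=[O+:7][O-:2]`, which bears O2, C6 and O7, and partner B is `[CH2:9]=[C:8](C)NC(C)=O`, which bears C8 and C9.

Let us take the drawing slowly. On the left stand two separate molecules, and on the right stands one. Partner A carries a formal positive charge on O7 and a formal negative charge on O2, and C6 is its methylene end, double-bonded to O7. In partner B, the methylene end C9 is double-bonded to C8, and C8 also carries a methyl group and the nitrogen of an acetamido group. Reading across the arrow, C6-C9 forms and O2-C8 forms. C6-O7 drops to a single bond, and C9-C8 drops to a single bond. The drawn product holds a five-membered ring with two oxygen atoms side by side.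

Now the forecaster's reasoning. The forecaster reasoned that C6 would be the electrophilic end of partner A and that O2 would be its nucleophilic end. It argued that the nitrogen lone pair would push electron density onto C9 and that C8 would be relatively electron poor. The forecaster concluded that C9 should attack C6 ahead of the oxygen end. The forecaster argued that the methyl and acetamido groups on C8 should delay the second bond, since O2 would have to approach a tertiary center. The forecaster expected C6-C9 to be the shorter of the two distances at the transition state, and it expected O2-C8 to be still long. The forecaster judged partner A to be highly reactive, and it expected a low barrier and an early transition state.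

We turn now to the optimised saddle point and take the two forming bonds one at a time. The carbon-carbon contact comes up for inspection, and the optimised structure has C6-C9 at 2.43 Å at the transition state, and the path ends with C6-C9 at 1.53 Å at the product end of the path. The blind forecast of 2.20 Å for C6-C9 at the transition state is 0.23 Å shorter than the calculated value.

Over at the oxygen end, the calculation places O2-C8 at 2.58 Å, and the path closes with O2-C8 at 1.45 Å at the product end of the path. The blind forecast of 2.50 Å for O2-C8 at the transition state is 0.08 Å shorter than the calculated value and counts as a hit.

Now we want a second measure beside the distances. The bond orders are of Wiberg's kind, in the IAO basis and the charges are IAO charges, at B3LYP-D3(BJ)/def2-SVP. Set side by side, the bond order of C6-C9 at the transition state, 0.21, is larger than that of O2-C8, 0.11. The two bonds drawn double on the left come with a C6-O7 bond order of 1.45 at the transition state and a C9-C8 bond order of 1.64. C6-C9 has made 19% of its change in bond order, and O2-C8 has made 11% of its change in bond order. The two forming bonds have made 15% of their change in bond order on average, and the same structure carries a synchronicity of 0.73 at the transition state. The blind forecast that the transition state would be early holds: the transition state is early.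

Which partner gives charge, and which takes it up? The frontier orbitals to compare are the HOMO of partner B at -6.1 eV at B3LYP-D3(BJ)/def2-SVP and the LUMO of partner A at -2.6 eV at B3LYP-D3(BJ)/def2-SVP. The gap from the HOMO of partner B to the LUMO of partner A at B3LYP-D3(BJ)/def2-SVP, 3.5 eV, is smaller than the gap from the HOMO of partner A to the LUMO of partner B at B3LYP-D3(BJ)/def2-SVP, 6.6 eV. Partner B has given up 0.11 e of charge at the transition state, and partner A has taken up 0.11 e of charge at the transition state.

That leaves the energies, so we fix our convention on the board: what follows is free energy (harmonic, 1 M) at ωB97M-V/def2-TZVP on geometries from B3LYP-D3(BJ)/def2-SVP in the gas phase wherever nothing else is named, with each barrier counted from the complex of the two partners. For the whole step we write down a reaction energy of -55.9 kcal/mol in free energy (harmonic, 1 M) between the minima at the two ends of the path at ωB97M-V/def2-TZVP//B3LYP-D3(BJ)/def2-SVP in the gas phase. Then comes the climb. On the geometries optimised at B3LYP-D3(BJ)/def2-SVP, the saddle point's and those of the minima on both sides, the barrier in free energy (harmonic, 1 M) above the complex of the two partners in the gas phase comes to 3.4 kcal/mol at B3LYP-D3(BJ)/def2-SVP, 3.9 kcal/mol at B3LYP/6-31G(d), 4.3 kcal/mol at M06-2X/6-311+G(d,p), 2.7 kcal/mol at PBE0-D3(BJ)/def2-SVP and 4.3 kcal/mol at ωB97M-V/def2-TZVP. The blind forecast of 9.0 kcal/mol for the barrier in free energy (harmonic, 1 M) above the complex of the two partners at ωB97M-V/def2-TZVP//B3LYP-D3(BJ)/def2-SVP in the gas phase lies 4.7 kcal/mol over the calculated value.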